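In the step `C=C[O-:2].CS[C:3]1=[CH:9][C:6](=O)CCC1>>C=C[O:2][C@@:3]1(SC)CCC[C:6]([O-])=[CH:9]1`, the oxygen O2 is the anionic end of a vinyl unit, and the carbon it meets, C3, carries a methylthio group and stands in a six-membered ring. C3 is doubly bonded to C9, a ring carbon with one hydrogen, and C9 is joined to the carbonyl carbon C6. As drawn, O2-C3 forms, C3-C9 drops to a single bond, C9-C6 rises to a double bond, and the bond from C6 to its oxygen drops to a single bond. The negative charge of the product stands on the oxygen at C6, while C3 ends up bonded to O2, sulfur, C9 and a ring methylene carbon.

The step drawn here, read from left to right, is a conjugate addition to an unsaturated carbonyl compound.

The forecaster reasoned that the sulfur on C3 would donate lone-pair density into the enone and lower the electrophilicity of C3 somewhat. It thought that the oxygen of this delocalized anion would be less nucleophilic than a simple alkoxide. The forecaster expected these two costs to shape the height of the barrier. For the energy of the whole step, one would expect a carbon-oxygen sigma bond to be gained at the expense of one carbon-carbon pi bond. The forecaster judged that a ketone enolate would be a slightly better home for the charge than the small aldehyde enolate, which is mistaken as a general rule, since simple aldehydes are usually more acidic than simple ketones. The new quaternary carbon and the lost conjugation between sulfur and the enone were thought to cost some energy. The forecaster concluded that the addition would be only slightly downhill.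

Throughout, energies are given in electronic energy at ωB97M-V/def2-TZVP//B3LYP-D3(BJ)/ma-def2-SVP (with p functions on hydrogen) in a conductor-like polarizable continuum model of dimethyl sulfoxide, unless something else is named, and a barrier is counted from the separated molecules; the geometries were optimised in that medium too. The calculation finds a 7.8 kcal/mol barrier in electronic energy above the separated molecules at ωB97M-V/def2-TZVP//B3LYP-D3(BJ)/ma-def2-SVP (with p functions on hydrogen) in a conductor-like polarizable continuum model of dimethyl sulfoxide. On the height of that climb, the blind forecast of 13.0 kcal/mol for the barrier in electronic energy above the separated molecules at ωB97M-V/def2-TZVP//B3LYP-D3(BJ)/ma-def2-SVP (with p functions on hydrogen) in a conductor-like polarizable continuum model of dimethyl sulfoxide lies 5.2 kcal/mol over the calculated value.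

The other starting point is the complex that the two partners form. From there the saddle point carries a 12.5 kcal/mol barrier in electronic energy above the complex of the two partners at ωB97M-V/def2-TZVP//B3LYP-D3(BJ)/ma-def2-SVP (with p functions on hydrogen) in a conductor-like polarizable continuum model of dimethyl sulfoxide. Next comes the distance between the two zeros. Counted from the complex of the two partners the barrier in electronic energy at B3LYP-D3(BJ)/ma-def2-SVP (with p functions on hydrogen) in a conductor-like polarizable continuum model of dimethyl sulfoxide is 3.8 kcal/mol higher than counted from the separated molecules. One caution: in a basis of this size each partner borrows the other's basis functions once the two are close, which lowers the complex and the transition state by a few kcal/mol against the separated molecules (basis-set superposition).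

A second variation leaves the structures alone and changes the method. With the saddle point and the minima on both sides kept as optimised at B3LYP-D3(BJ)/ma-def2-SVP (with p functions on hydrogen), the barrier in electronic energy above the separated molecules in a conductor-like polarizable continuum model of dimethyl sulfoxide comes to 10.0 kcal/mol at B3LYP-D3(BJ)/ma-def2-SVP (with p functions on hydrogen), 10.5 kcal/mol at B3LYP-D3(BJ)/def2-TZVP, 8.4 kcal/mol at PBE0-D3(BJ)/def2-TZVP and 7.8 kcal/mol at ωB97M-V/def2-TZVP.

The medium is varied last. Going from the gas phase to a conductor-like polarizable continuum model of dichloromethane at B3LYP-D3(BJ)/ma-def2-SVP (with p functions on hydrogen), both on the geometries optimised in a conductor-like polarizable continuum model of dimethyl sulfoxide, in electronic energy, raises the barrier, counted from the separated molecules, by 20.2 kcal/mol. In the same way, going from the gas phase to a conductor-like polarizable continuum model of dimethyl sulfoxide at B3LYP-D3(BJ)/ma-def2-SVP (with p functions on hydrogen), both on the geometries optimised in a conductor-like polarizable continuum model of dimethyl sulfoxide, in electronic energy, raises the barrier, counted from the separated molecules, by 22.3 kcal/mol. Likewise, going from the gas phase to a conductor-like polarizable continuum model of water at B3LYP-D3(BJ)/ma-def2-SVP (with p functions on hydrogen), both on the geometries optimised in a conductor-like polarizable continuum model of dimethyl sulfoxide, in electronic energy, raises the barrier, counted from the separated molecules, by 22.5 kcal/mol.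

That leaves the place where the step leads. The step closes on a reaction energy in electronic energy between the separate, relaxed molecules of the two sides at ωB97M-V/def2-TZVP//B3LYP-D3(BJ)/ma-def2-SVP (with p functions on hydrogen) in a conductor-like polarizable continuum model of dimethyl sulfoxide that comes to -1.0 kcal/mol. As for the balance of the two sides, the blind forecast of -3.0 kcal/mol for the reaction energy in electronic energy between the separate, relaxed molecules of the two sides at ωB97M-V/def2-TZVP//B3LYP-D3(BJ)/ma-def2-SVP (with p functions on hydrogen) in a conductor-like polarizable continuum model of dimethyl sulfoxide lies 2.0 kcal/mol under the calculated value and counts as a hit. The path itself has a reaction energy in electronic energy between the minima at the two ends of the path at ωB97M-V/def2-TZVP//B3LYP-D3(BJ)/ma-def2-SVP (with p functions on hydrogen) in a conductor-like polarizable continuum model of dimethyl sulfoxide that comes to 3.7 kcal/mol. The geometries' own method yields a reaction energy in electronic energy between the minima at the two ends of the path at B3LYP-D3(BJ)/ma-def2-SVP (with p functions on hydrogen) in a conductor-like polarizable continuum model of dimethyl sulfoxide that comes to 7.1 kcal/mol.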